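Start with the groups on and next to the reacting atoms, and read them from the reaction as drawn: `[CH3:3][OH:4].C[C:7](C)=[N:2]c1c(F)c(F)c(F)c(F)c1F>>[CH2:3]=[O:4].C[CH:7](C)[NH:2]c1c(F)c(F)c(F)c(F)c1F`. As drawn, from left to right, this step is an uncatalysed transfer of two hydrogens from an alcohol to an imine.

What do you have on the left? One molecule is methanol. C3 carries three hydrogens, one of them named H3, and a single bond to O4, and O4 carries H4. Those are all the groups on these two atoms, and the molecule holds no other heavy atom.

And the other molecule? It is an imine. C7 carries two methyl groups and a double bond to N2. N2 has one further substituent, a pentafluorophenyl ring: six ring carbons, five of them bearing a fluorine, the sixth bonded to N2. As drawn, C7 and N2 carry no hydrogen at all, and neither molecule has a formal charge.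

Which bonds have to change? Take the hydrogens. Two bonds break, H3-C3 and O4-H4, and two bonds form, H3-C7 and H4-N2. So the carbon of methanol hands its hydrogen to the carbon of the imine, and the oxygen hands its hydrogen to the nitrogen.

What about the heavy atoms? C3-O4 rises to a double bond, and C7-N2 drops to a single bond. Is any bond formed between the heavy atoms of the two molecules? None is: C3 and C7 are unconnected on the right, and so are O4 and N2. The two methyl groups, the ring and its five fluorines carry no changing bond.

What is new on the right? You have formaldehyde, `C=O`, and a secondary amine, `C[CH:7](C)[NH:2]c1c(F)c(F)c(F)c(F)c1F`, in which C7 is now the central carbon of an isopropyl group and N2 bears a hydrogen beside its ring.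

Counted from the separated molecules; in this class two molecules meet at the saddle point; all at B3LYP-D3(BJ)/def2-SVP, geometries and harmonic frequencies too, as ideal gases at 298.15 K and 1 atm each. A Gibbs free energy of activation adds to the electronic barrier the changes in zero-point energy, thermal enthalpy and, times minus the temperature, entropy. In electronic energy 23.5 kcal/mol, in free energy 34.4 kcal/mol: this reaction's correction comes to +10.9 kcal/mol. By itself the entropy term is +13.8 kcal/mol: two molecules that moved freely are one unit at the saddle point, and that motion is now vibration. 76 reactions counted for the class: a median correction of +10.6 kcal/mol, four in five between +10.0 kcal/mol and +12.3 kcal/mol; here it lies inside that range. What to try on a further reaction of the class: add 10.6 kcal/mol, allow a margin of 1.7 kcal/mol; at least four cases in five stayed inside that. This reaction's own sum, 34.1 kcal/mol, misses the computed 34.4 kcal/mol by 0.3 kcal/mol: inside the margin.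

How often such an estimate holds was counted on some computed cases of the class; for further cases it may hold less often.

B3LYP-D3(BJ)/def2-SVP puts this step's electronic barrier too low: on the same geometries ωB97M-V/def2-TZVP gives 34.8 kcal/mol.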